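In `Cl[C:6]#[N+:3][O-:7]`, a chlorine atom sits on C6, which is joined by a triple bond to N3; N3 carries the formal positive charge and bears O7, which carries the formal negative charge. In `COC(=O)[C:4]#[C:5]C(F)(F)F`, C4 and C5 are the two carbons of the triple bond: C4 bears a methyl ester group through its carbonyl carbon, and C5 bears a trifluoromethyl group. The two molecules combine to give `COC(=O)[c:4]1[o:7][n:3][c:6](Cl)[c:5]1C(F)(F)F`. The step drawn here, read from left to right, is a 1,3-dipolar cycloaddition of a nitrile oxide to an alkyne. None of the reacting atoms bears hydrogen: C6 carries chlorine, while C4 and C5 each carry a carbon substituent. The step joins two molecules into one, and every atom of both reactants is present in the product. Two bonds form between the molecules. C6-C5 forms at the carbon end of the nitrile oxide, linking the chlorine-bearing carbon to the carbon that bears the trifluoromethyl group. O7-C4 forms at the oxygen end, linking the negatively charged oxygen to the carbon that bears the ester group. Within the nitrile oxide, C6-N3 drops from a triple to a double bond. Within the alkyne, C5-C4 drops from a triple to a double bond. The carbon-chlorine bond, the ester group and the trifluoromethyl group stay as drawn. What is new in the product is a neutral five-membered ring of one oxygen, one nitrogen and three carbons, and these three carbons bear, in sequence, the chlorine, the trifluoromethyl group and the ester group. Both barriers are electronic energies in the gas phase, counted from the separated molecules, on geometries from B3LYP-D3(BJ)/def2-SVP. -6.3 kcal/mol: by so much this step's barrier moves from B3LYP/def2-SVP, 9.0 kcal/mol, to B3LYP-D3(BJ)/def2-SVP, 2.7 kcal/mol. For that change the class's median is -6.8 kcal/mol over 111 steps computed alike; eight of ten lie between -8.5 kcal/mol and -5.2 kcal/mol; this step lies inside that span. For a next step of this class computed alike: add the class's median to the barrier at B3LYP/def2-SVP and allow for 1.7 kcal/mol: in eight of ten or more of these steps the sum lay that near the barrier at B3LYP-D3(BJ)/def2-SVP. On this step itself 9.0 kcal/mol with the median added gives 2.2 kcal/mol, 0.5 kcal/mol from the 2.7 kcal/mol at B3LYP-D3(BJ)/def2-SVP: within that allowance; without the median added the miss is 6.3 kcal/mol; this step is itself among the 111 steps counted.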